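The reaction `C1COC([C:8]#[N+:4][S-:9])O1.C[C:5](C)=[N:2]C(F)(F)F>>C[C:5]1(C)[C:8](C2OCCO2)=[N:4][S:9][N:2]1C(F)(F)F` asks for two new bonds, C8-C5 and S9-N2. No bond is drawn as breaking outright: C8-N4 drops to a double bond from a triple bond, and C5-N2 drops to a single bond. On the one side, C8 carries the ring with two oxygens, N4 a formal positive charge and S9 a formal negative charge. On the other, C5 carries two methyl groups and N2 the trifluoromethyl group. The product holds a new five-membered ring. As drawn, from left to right, this step is a 1,3-dipolar cycloaddition of a nitrile sulfide to an imine. This way round is one of two ways in which these two partners could add; calculation alone does not settle which way such partners take in an experiment.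

How high is the climb to the saddle point of this step? From which starting point is it counted, and what becomes of the number when the level of theory or the medium is changed? The level is ωB97M-V/def2-TZVP//B3LYP-D3(BJ)/def2-SVP in the gas phase, the energies are given in electronic energy and a barrier is counted from the separated molecules, unless something else is named. For the step as drawn, the calculation finds a 15.2 kcal/mol barrier in electronic energy above the separated molecules at ωB97M-V/def2-TZVP//B3LYP-D3(BJ)/def2-SVP in the gas phase.

The two molecules also form a complex, a minimum at the reactant end of the path, and this minimum is a second starting point. From it, the same saddle point carries a 22.3 kcal/mol barrier in electronic energy above the complex of the two partners at ωB97M-V/def2-TZVP//B3LYP-D3(BJ)/def2-SVP in the gas phase. How far apart do the two starting points lie? Counted from the complex of the two partners the barrier in electronic energy at B3LYP-D3(BJ)/def2-SVP in the gas phase is 10.3 kcal/mol higher than counted from the separated molecules. Keep basis-set superposition in mind: with a double-zeta basis, partners that sit close use each other's basis functions, so the complex and the saddle point both come out a few kcal/mol too low relative to the separated molecules.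

The level of theory is the next thing to vary, and the structures stay as they are. Side by side, on the geometries optimised at B3LYP-D3(BJ)/def2-SVP, the saddle point's and those of the minima on both sides, the barrier in electronic energy above the separated molecules in the gas phase comes to 8.9 kcal/mol at B3LYP-D3(BJ)/def2-SVP, 16.9 kcal/mol at M06-2X/def2-TZVP, 12.9 kcal/mol at PBE0-D3(BJ)/def2-TZVP, 16.4 kcal/mol at ωB97X-D/6-311+G(d,p) and 15.2 kcal/mol at ωB97M-V/def2-TZVP. Each of the three other levels can then be set against the reference. First, with B3LYP-D3(BJ)/def2-SVP as the reference, M06-2X/def2-TZVP//B3LYP-D3(BJ)/def2-SVP gives a barrier, counted from the separated molecules, that is 8.0 kcal/mol higher, in electronic energy in the gas phase, and with B3LYP-D3(BJ)/def2-SVP as the reference, PBE0-D3(BJ)/def2-TZVP//B3LYP-D3(BJ)/def2-SVP gives a barrier, counted from the separated molecules, that is 4.0 kcal/mol higher, in electronic energy in the gas phase. Then, with B3LYP-D3(BJ)/def2-SVP as the reference, ωB97X-D/6-311+G(d,p)//B3LYP-D3(BJ)/def2-SVP gives a barrier, counted from the separated molecules, that is 7.5 kcal/mol higher, in electronic energy in the gas phase.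

The medium comes last, with two solvents, each treated by two continuum models. In the first pair, going from the gas phase to a conductor-like polarizable continuum model of acetonitrile at B3LYP-D3(BJ)/def2-SVP, in electronic energy, raises the barrier, counted from the separated molecules, by 4.0 kcal/mol, and going from the gas phase to the SMD (solvation model based on density) continuum model of acetonitrile at B3LYP-D3(BJ)/def2-SVP, in electronic energy, raises the barrier, counted from the separated molecules, by 4.7 kcal/mol. In the second pair, going from the gas phase to a conductor-like polarizable continuum model of toluene at B3LYP-D3(BJ)/def2-SVP, in electronic energy, raises the barrier, counted from the separated molecules, by 2.1 kcal/mol, and going from the gas phase to the SMD (solvation model based on density) continuum model of toluene at B3LYP-D3(BJ)/def2-SVP, in electronic energy, raises the barrier, counted from the separated molecules, by 3.4 kcal/mol.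

The path ends in the ring. The step has a reaction energy of -29.1 kcal/mol in electronic energy between the minima at the two ends of the path at ωB97M-V/def2-TZVP//B3LYP-D3(BJ)/def2-SVP in the gas phase. The path shows a reaction energy of -18.3 kcal/mol in electronic energy between the minima at the two ends of the path at B3LYP-D3(BJ)/def2-SVP in the gas phase.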